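`c1ccc(Cc2cc[c:7]([N:5]=[N+:3]=[N-:8])[n:1]c2)cc1`

The azide group sits on C7, and the ring nitrogen N1 is the direct neighbour of C7. The benzyl group stands on the ring carbon opposite C7 in the six-membered ring. The far end of the azide is N8, and the atom it has to reach is N1. The step as drawn is `c1ccc(Cc2cc[c:7]([N:5]=[N+:3]=[N-:8])[n:1]c2)cc1>>c1ccc(Cc2cc[c:7]3[n:5][n:3][n:8][n:1]3c2)cc1`.

The step drawn here, read from left to right, is an azide-tetrazole ring closure.

The one new bond is N1-N8. It closes a five-membered ring of C7, N5, N3, N8 and N1, fused to the pyridine ring, and no bond is drawn as breaking.

From the structures the forecaster mistakenly expected the azide to rest with N8 turned away from N1, though an azide next to a pyridine nitrogen normally rests on that nitrogen's side. The forecaster reasoned that this supposed turning cost would be folded into the barrier. The forecaster thought that the lone pair on N1 would then have to reach N8 while the azide bends. It judged the benzyl group nearly neutral for this closure. The forecaster reasoned that the new ring and the new nitrogen-nitrogen bond would outweigh the loss of the open azide and the cost of bending it. It expected the closed product to lie below the open azide.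

A word on the numbers: what follows is electronic energy at ωB97M-V/def2-TZVP on geometries from B3LYP-D3(BJ)/def2-SVP in the gas phase wherever nothing else is named, with each barrier counted from the reactant at its lowest located minimum. The ring closure needs a 19.9 kcal/mol barrier in electronic energy above the reactant at its lowest located minimum at ωB97M-V/def2-TZVP//B3LYP-D3(BJ)/def2-SVP in the gas phase. The blind forecast of 22.0 kcal/mol for the barrier in electronic energy above the reactant at its lowest located minimum at ωB97M-V/def2-TZVP//B3LYP-D3(BJ)/def2-SVP in the gas phase was 2.1 kcal/mol too high.

The same saddle point can be quoted in several kinds of energy, and the bare electronic value is the place to start. With zero-point energy the step has a 19.4 kcal/mol barrier in electronic energy with zero-point energy above the reactant at its lowest located minimum at ωB97M-V/def2-TZVP//B3LYP-D3(BJ)/def2-SVP in the gas phase. Going from electronic energy to electronic energy with zero-point energy at B3LYP-D3(BJ)/def2-SVP in the gas phase moves the barrier, counted from the reactant at its lowest located minimum, by 0.5 kcal/mol, which counts as about the same.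

The enthalpy of activation is the heat content of the saddle point minus that of the reactant: the electronic difference plus the zero-point and thermal energies of the molecule's motions and the pressure-volume term. In the calculation the ring closure shows an 18.8 kcal/mol barrier in enthalpy above the reactant at its lowest located minimum at ωB97M-V/def2-TZVP//B3LYP-D3(BJ)/def2-SVP in the gas phase. Going from electronic energy to enthalpy at B3LYP-D3(BJ)/def2-SVP in the gas phase lowers the barrier, counted from the reactant at its lowest located minimum, by 1.1 kcal/mol.

Free energy brings us to a 20.8 kcal/mol barrier in free energy (harmonic, 1 atm) above the reactant at its lowest located minimum at ωB97M-V/def2-TZVP//B3LYP-D3(BJ)/def2-SVP in the gas phase. Going from electronic energy to free energy (harmonic, 1 atm) at B3LYP-D3(BJ)/def2-SVP in the gas phase moves the barrier, counted from the reactant at its lowest located minimum, by 0.9 kcal/mol, which counts as about the same. The low modes are treated next, which leaves a 20.4 kcal/mol barrier in free energy (low modes after Grimme, 1 atm) above the reactant at its lowest located minimum at ωB97M-V/def2-TZVP//B3LYP-D3(BJ)/def2-SVP in the gas phase. Going from electronic energy to free energy (low modes after Grimme, 1 atm) at B3LYP-D3(BJ)/def2-SVP in the gas phase moves the barrier, counted from the reactant at its lowest located minimum, by 0.4 kcal/mol, which counts as about the same. Last comes the standard state, where the calculation has a 20.8 kcal/mol barrier in free energy (harmonic, 1 M) above the reactant at its lowest located minimum at ωB97M-V/def2-TZVP//B3LYP-D3(BJ)/def2-SVP in the gas phase and a 20.4 kcal/mol barrier in free energy (low modes after Grimme, 1 M) above the reactant at its lowest located minimum at ωB97M-V/def2-TZVP//B3LYP-D3(BJ)/def2-SVP in the gas phase.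

That leaves where the step leads. The path ends at a -5.2 kcal/mol reaction energy in electronic energy between the minima at the two ends of the path at ωB97M-V/def2-TZVP//B3LYP-D3(BJ)/def2-SVP in the gas phase. The two sides show a -5.2 kcal/mol reaction energy in electronic energy between the separate, relaxed molecules of the two sides at ωB97M-V/def2-TZVP//B3LYP-D3(BJ)/def2-SVP in the gas phase. The path also has a 0.7 kcal/mol reaction energy in electronic energy between the minima at the two ends of the path at B3LYP-D3(BJ)/def2-SVP in the gas phase. The blind forecast of -5.0 kcal/mol for the reaction energy in electronic energy between the separate, relaxed molecules of the two sides at ωB97M-V/def2-TZVP//B3LYP-D3(BJ)/def2-SVP in the gas phase was 0.2 kcal/mol too high, which counts as a hit.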